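On seeing the two structures, the forecaster thought of a single event inside one molecule. The drawing is `COc1ccc([C:6](/[CH:5]=[CH:3]\[CH3:7])=[O:1])cc1>>COc1ccc(/[C:6](=[CH:5]/[CH:3]=[CH2:7])[OH:1])cc1`. The step drawn here, read from left to right, is a [1,5] sigmatropic shift of hydrogen from a methyl group, cis to the carbonyl group, to the oxygen of an enone or enal, giving a dienol.

What can be read off the drawing? On the left, the carbonyl carbon C6 carries O1, the aryl ring with its methoxy group, and the alkene carbon C5. C5 is double-bonded to C3, and C3 carries the methyl carbon C7, which bears H7. The cis descriptor puts C7 and C6 on the same side of that double bond. On the right, the former H7 is bonded to O1. H7-O1 forms and H7-C7 breaks. C7-C3 rises to a double bond and C5-C6 rises to a double bond, while C3-C5 drops to a single bond and C6-O1 drops to a single bond. The aryl ring and the methoxy group stay as they were drawn.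

What barrier should such a step have? The forecaster reasoned that the hydrogen had to pass between a carbon and an oxygen over a rather long distance. It reasoned that this passage would be the costly part of the step.

What should the transition state look like? The forecaster argued that the dienol would be the less stable side, since a carbon-oxygen double bond was traded for a carbon-carbon double bond. It concluded that the step would run uphill. The transition state should then lie on the product side. The forecaster expected a late saddle point, with the carbon-hydrogen bond already stretched and the oxygen-hydrogen bond fairly well formed. The forecaster guessed one figure for the barrier and one distance for each of the two bonds to the migrating hydrogen.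

How high is the climb in the calculation? Here the level is ωB97M-V/def2-TZVP//B3LYP-D3(BJ)/def2-SVP in the gas phase, energies are told in free energy (low modes after Grimme, 1 M) and a barrier is measured from the minimum at the reactant end of the path, save where something else is named. For this step, the calculation gives a barrier that comes to 28.8 kcal/mol above the minimum at the reactant end of the path, in free energy (low modes after Grimme, 1 M) at ωB97M-V/def2-TZVP//B3LYP-D3(BJ)/def2-SVP in the gas phase. The blind forecast of 32.0 kcal/mol for the barrier in free energy (low modes after Grimme, 1 M) above the minimum at the reactant end of the path at ωB97M-V/def2-TZVP//B3LYP-D3(BJ)/def2-SVP in the gas phase was 3.2 kcal/mol too high.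

What lies at the other end of the path? Between the enone and the dienol stands a reaction energy that comes to 11.6 kcal/mol between the minima at the two ends of the path, in free energy (low modes after Grimme, 1 M) at ωB97M-V/def2-TZVP//B3LYP-D3(BJ)/def2-SVP in the gas phase.

How does the bond that breaks look on the way? The optimised enone has H7-C7 at 1.11 Å at the reactant end of the path, and the saddle point has H7-C7 at 1.39 Å at the transition state. The forecast of 1.40 Å for H7-C7 was 0.01 Å too long, which counts as a hit.

And the bond that forms? The saddle point carries H7-O1 at 1.25 Å. The forecast of 1.28 Å for H7-O1 was 0.03 Å too long, which counts as a hit. The dienol then has H7-O1 at 0.97 Å at the product end of the path.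

How is charge spread over the atoms that the hydrogen leaves and reaches? Bond orders are Wiberg bond orders in the IAO basis and charges are IAO charges, at B3LYP-D3(BJ)/def2-SVP. The migrating atom carries 0.15 e on H7 at the reactant end of the path and then 0.27 e on H7 at the transition state. The methyl carbon has -0.40 e on C7 at the reactant end of the path and then -0.46 e on C7 at the transition state. The oxygen has -0.44 e on O1 at the reactant end of the path and then -0.44 e on O1 at the transition state.

What has become of the chain between C7 and O1 at the saddle point? At the carbon end, the optimised structure has a C7-C3 bond order of 1.38 and a C3-C5 bond order of 1.45. Toward the oxygen come a C5-C6 bond order of 1.32 and a C6-O1 bond order of 1.38.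

How far have the two bonds to H7 come? The same structure shows an H7-O1 bond order of 0.42 and an H7-C7 bond order of 0.43. H7-O1 stands at 51% of its change in bond order, and H7-C7 stands at 56% of its change in bond order. H7-C7 and H7-O1 are about equally far along at the transition state. The two forming and breaking bonds have made 53% of their change in bond order on average at the transition state. Along the path the bonds change in one stage.

One question remains. On the position of the saddle point along the path, the blind forecast that the transition state would be late does not hold: the saddle point is central.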